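`CC(=O)N(C)[C:2](/[CH:5]=[CH:8]\[CH:1]=[CH2:9])=[C:6]=O`

Which bonds have to be made and broken among C6, C9, C2, C5, C8 and C1 in `CC(=O)N(C)[C:2](/[CH:5]=[CH:8]\[CH:1]=[CH2:9])=[C:6]=O>>CC(=O)N(C)[C:2]1=[CH:5][CH:8]=[CH:1][CH2:9][C:6]1=O`, and how high is the barrier of this step?

The step drawn here, read from left to right, is a six-electron ring closure of a dienylketene to a cyclohexa-2,4-dienone.

One bond has to be made, C6-C9, and as drawn no bond is broken outright; the five other changes are changes of bond order. C2-C5 rises to a double bond. C8-C1 also rises to a double bond. C6-C2 drops to a single bond. C5-C8 drops to a single bond, and C1-C9 drops to a single bond.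

The reactant is an open chain of six carbons, running C6, C2, C5, C8, C1, C9. C6 is the carbonyl carbon of the ketene: it is double-bonded to C2 on one side and to its oxygen on the other, and it bears no hydrogen. C2 is the other ketene carbon, and it bears C5 and a nitrogen. That nitrogen carries a methyl group and an acetyl group, the one substituent on the chain. C5, C8 and C1 each bear one hydrogen. C5-C8 is drawn as a double bond with C2 and C1 on the same side of it. C1-C9 is a further double bond, and C9 is a methylene end with two hydrogens.

The product holds a new ring of six carbons, closed by the C6-C9 bond. C6 is now a ring ketone carbon bearing its oxygen, C2 keeps the nitrogen, and C9 is a ring methylene with its two hydrogens.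

Gas phase, electronic energies, barriers from the reactant at its lowest located minimum; the geometries come from B3LYP-D3(BJ)/def2-SVP.

At B3LYP-D3(BJ)/def2-SVP this step's barrier is 8.2 kcal/mol, at B3LYP-D3(BJ)/def2-TZVP 9.2 kcal/mol: a move by +1.0 kcal/mol.

Its class, 66 steps computed alike, has a median of +1.3 kcal/mol for that change, with eight of ten from +0.9 kcal/mol to +1.7 kcal/mol: this step lies inside that span.

For a next step of this class computed alike: add the class's median to the barrier at B3LYP-D3(BJ)/def2-SVP and allow for 0.4 kcal/mol: in eight of ten or more of these steps the sum lay that near the barrier at B3LYP-D3(BJ)/def2-TZVP.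

On this step itself 8.2 kcal/mol with the median added gives 9.5 kcal/mol, 0.3 kcal/mol from the 9.2 kcal/mol at B3LYP-D3(BJ)/def2-TZVP: within that allowance; taken as it is, the barrier at B3LYP-D3(BJ)/def2-SVP misses that at B3LYP-D3(BJ)/def2-TZVP by 1.0 kcal/mol; this step is itself among the 66 steps counted.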